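Which groups sit on or next to the reacting atoms in `CCOC(=O)[C@H]1[C@H](C)[C@H:8]2[CH:1]=[CH:4][C@@H:6]1[N:5]=[N:9]2>>CCOC(=O)[C@H]1[C@H](C)[CH:8]=[CH:1][CH:4]=[CH:6]1.[N:9]#[N:5]`? C8 and C6 each carry one hydrogen and one nitrogen of the bridge, N9 on C8 and N5 on C6. The ring carbon beside C8 bears the methyl group, and the ring carbon beside C6 bears the ester group. Neither group stands on a reacting atom. Two bonds must break, C8-N9 and N5-C6. C4-C1 drops to a single bond, while C8-C1 and C6-C4 each rise to a double bond, and N5-N9 rises to a triple bond as N5 and N9 leave as one molecule.

The step drawn here, read from left to right, is a retro-Diels-Alder loss of dinitrogen from the bridged adduct of an azine and an alkene or allene.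

What might one conclude from the structures alone? The forecaster reasoned that the carbon-nitrogen bonds should be weak in this frame. It expected the triple bond of the departing molecule to be exceptionally strong. It reasoned that the product diene should gain conjugation. The forecaster assumed that the ester and methyl groups would do little to the barrier. It pictured a single cyclic transition state that should keep the barrier low. It concluded that the reaction should be strongly exothermic.

A sceptic asks first what a barrier is counted in, and from where. The convention runs as follows: unless the sentence names something else, read every energy as electronic energy at ωB97M-V/def2-TZVP on geometries from B3LYP-D3(BJ)/def2-SVP in the gas phase and every barrier as measured from the reactant at its lowest located minimum. On that footing, the saddle point stands at a barrier that comes to 10.3 kcal/mol above the reactant at its lowest located minimum, in electronic energy at ωB97M-V/def2-TZVP//B3LYP-D3(BJ)/def2-SVP in the gas phase. As for the height of the saddle point, the blind forecast of 17.0 kcal/mol for the barrier in electronic energy above the reactant at its lowest located minimum at ωB97M-V/def2-TZVP//B3LYP-D3(BJ)/def2-SVP in the gas phase lies 6.7 kcal/mol over the calculated value.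

Is bare electronic energy the right quantity, though? Zero-point energy is the vibrational energy that a molecule keeps even in its lowest vibrational state. With that term included, the calculation arrives at a barrier that comes to 8.5 kcal/mol above the reactant at its lowest located minimum, in electronic energy with zero-point energy at ωB97M-V/def2-TZVP//B3LYP-D3(BJ)/def2-SVP in the gas phase. What about the thermal terms? Enthalpy brings a barrier that comes to 8.8 kcal/mol above the reactant at its lowest located minimum, in enthalpy at ωB97M-V/def2-TZVP//B3LYP-D3(BJ)/def2-SVP in the gas phase. The next question is the free energy, where the harmonic treatment yields a barrier that comes to 8.4 kcal/mol above the reactant at its lowest located minimum, in free energy (harmonic, 1 atm) at ωB97M-V/def2-TZVP//B3LYP-D3(BJ)/def2-SVP in the gas phase. How much hangs on the low modes? Their treatment after Grimme yields a barrier that comes to 8.3 kcal/mol above the reactant at its lowest located minimum, in free energy (low modes after Grimme, 1 atm) at ωB97M-V/def2-TZVP//B3LYP-D3(BJ)/def2-SVP in the gas phase. And the standard state? The harmonic count then stands at a barrier that comes to 8.4 kcal/mol above the reactant at its lowest located minimum, in free energy (harmonic, 1 M) at ωB97M-V/def2-TZVP//B3LYP-D3(BJ)/def2-SVP in the gas phase. The low-mode count stands at a barrier that comes to 8.3 kcal/mol above the reactant at its lowest located minimum, in free energy (low modes after Grimme, 1 M) at ωB97M-V/def2-TZVP//B3LYP-D3(BJ)/def2-SVP in the gas phase.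

One doubt remains about the zero of the count. The minimum at the reactant end of the path is a starting point of its own, and from it the calculation has a barrier that comes to 10.1 kcal/mol above the minimum at the reactant end of the path, in electronic energy at ωB97M-V/def2-TZVP//B3LYP-D3(BJ)/def2-SVP in the gas phase.

Where does the step lead? The path shows a -36.5 kcal/mol reaction energy between the minima at the two ends of the path, in electronic energy at B3LYP-D3(BJ)/def2-SVP in the gas phase. The same path shows a -38.8 kcal/mol reaction energy between the minima at the two ends of the path, in electronic energy at ωB97M-V/def2-TZVP//B3LYP-D3(BJ)/def2-SVP in the gas phase. The calculation also has a -37.2 kcal/mol reaction energy between the separate, relaxed molecules of the two sides, in electronic energy at ωB97M-V/def2-TZVP//B3LYP-D3(BJ)/def2-SVP in the gas phase. The blind forecast of -56.0 kcal/mol for the reaction energy in electronic energy between the separate, relaxed molecules of the two sides at ωB97M-V/def2-TZVP//B3LYP-D3(BJ)/def2-SVP in the gas phase lies 18.8 kcal/mol under the calculated value.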